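On seeing the structures, the forecaster thought of a four-centre fragmentation with the oxygen bridging two carbons. Let us look at what you have in front of you before we go on with that reasoning. The reactant is `[H]/N=[CH:9]/[NH:4][C:6](=C)[OH:2]`, and the products are `[H]/N=[CH:9]/[OH:2]` and `C=[C:6]=[NH:4]`. Which bonds must change? C9-O2 forms, N4-C9 breaks and C6-O2 breaks. The reacting atoms O2, C6, N4 and C9 make a ring of four atoms at the transition state.

Now the forecast. The forecaster reasoned that a ring this small would give poor overlap at the migrating oxygen. It reasoned that an oxygen lone pair could begin to bond to the new carbon while the old carbon-oxygen bond was still partly there, and that this would ease the cost somewhat. The barrier was still expected to be high. The forecaster argued that the reactant would enjoy conjugation over its whole skeleton, and that the products would have given it up. From this the forecaster concluded that the transition state should look like the products. The old carbon-oxygen bond was therefore expected to be close to gone, and the new one was expected to be fairly short by comparison.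

What does the calculation show at the saddle point? You need the geometry before anything else: the calculation gives 1.60 Å for C9-O2 and 1.94 Å for N4-C9 and 1.52 Å for C6-O2 at the transition state. To put bond orders beside these lengths you need a convention: charges are IAO charges and bond orders are Wiberg bond orders in the IAO basis, at B3LYP-D3(BJ)/def2-SVP on the data set's geometries. With that in hand, the calculation gives a bond order of 0.64 for C9-O2 at the transition state and a bond order of 1.37 for N4-C6. For the two breaking bonds, the bond order of C6-O2 at the transition state, 0.75, is larger than that of N4-C9, 0.41. How far has each bond come? On the forming bond: C9-O2 has made 58% of its change in bond order at the transition state. On the two breaking bonds: N4-C9 has made 66% of its change in bond order, and C6-O2 has made 34% of its change in bond order. Comparing those two breaking bonds, at the transition state, C6-O2 is less advanced than N4-C9. On the average: the three forming and breaking bonds have made 53% of their change in bond order on average at the transition state. The calculation also gives a synchronicity of 0.82 at the transition state.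

How high is the saddle point? A word on conventions: what follows is electronic energy at B3LYP-D3/TZVP in the gas phase wherever nothing else is named, with each barrier counted from the reactant as the data set optimised it on its own. The energies are the RGD1 data set's own, at B3LYP-D3/TZVP; the set assigned the saddle point to this reaction with a trained classifier and reports no path followed from it at a DFT level; bond orders and charges are ours, at B3LYP-D3(BJ)/def2-SVP on the data set's geometries. The calculation gives a barrier of 76.6 kcal/mol in electronic energy at B3LYP-D3/TZVP in the gas phase (above the reactant as the data set optimised it on its own). Between the two sides it gives a reaction energy of 23.6 kcal/mol in electronic energy at B3LYP-D3/TZVP in the gas phase (between the molecules of the two sides, each as the data set optimised it on its own). For the back reaction it gives a reverse barrier of 53.0 kcal/mol in electronic energy at B3LYP-D3/TZVP in the gas phase (above the separate products, each as the data set optimised it on its own).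

Now you can take the guesses one by one. On the height: the blind forecast of 52.0 kcal/mol for the barrier in electronic energy at B3LYP-D3/TZVP in the gas phase (above the reactant as the data set optimised it on its own) came out 24.6 kcal/mol too low. On the look of the saddle point: the blind forecast that the transition state would be late does not hold: the transition state is central. On the new carbon-oxygen bond: the blind forecast of 1.82 Å for C9-O2 at the transition state came out 0.22 Å too long. On the old carbon-oxygen bond: the forecast of 1.98 Å for C6-O2 came out 0.46 Å too long.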